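How far can the median of a class stand in for one of its members? A sceptic asks what has to be known before a borrowed number is trusted, and starts with the drawings.

The reactant is `O=C[C@H:3](O)[C:8]#[N:7]`, the product `O=C[C@H:3](O)[N+:7]#[C-:8]`. C3 is a carbon that carries a hydrogen, a hydroxyl group, a formyl group and the cyano group. In the reactant the cyano group is held to C3 through its carbon, C8. In the product the same two atoms are held to C3 through the nitrogen, N7, which now bears a formal positive charge, while C8 stands at the end with a formal negative charge. What must change, then? C3-C8 breaks and C3-N7 forms. The three reacting atoms, C3, N7 and C8, form a ring of three atoms at the transition state. The formyl and hydroxyl groups are drawn alike on both sides of the arrow.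

To which set of reactions may this case be compared, and what makes that set one class? The members of the class share this much: C3-N7 forms, and C3-C8 breaks, from one reactant molecule, in the data set of Grambow, Pattanaik and Green, computed anew at B3LYP-D3(BJ)/def2-SVP. Nothing else is shared by rule. The numbers of the class are counted over 49 of the reactions of this class from the data set of Grambow, Pattanaik and Green that we have computed anew, drawn by lot, each with a path of our own that joins its two ends.

Before a barrier is borrowed, the convention has to be fixed: the level is ωB97M-V/def2-TZVP//B3LYP-D3(BJ)/def2-SVP in the gas phase and the energies are given in electronic energy, unless something else is named; a barrier is counted from the minimum at the reactant end of the path. The next thing to know is how close such a borrowed number comes when it is tried on the members themselves. That test yields a mean absolute error of 6.3 kcal/mol for the card's own estimate of the barrier in electronic energy (the median of the other members), each member left out in turn. How often does it land close by? In the same count, for 45% of the members the left-out estimate lies within two kcal/mol of the calculated barrier.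

Now the anchor itself. The card has a median barrier of the class of 58.4 kcal/mol in electronic energy above the minimum at the reactant end of the path. How wide is the spread toward the upper end? There stands a 90th-percentile barrier of the class of 62.9 kcal/mol.

What does this give for the present reaction, and how did it fare? Here the class card's estimate of 58.4 kcal/mol for the barrier in electronic energy above the minimum at the reactant end of the path at ωB97M-V/def2-TZVP//B3LYP-D3(BJ)/def2-SVP in the gas phase, made without this reaction, came out 9.9 kcal/mol too high. The case's own saddle point stands at a 48.5 kcal/mol barrier in electronic energy above the minimum at the reactant end of the path at ωB97M-V/def2-TZVP//B3LYP-D3(BJ)/def2-SVP in the gas phase. And where does the product end lie? The path connects its two minima with a reaction energy of 16.5 kcal/mol in electronic energy between the minima at the two ends of the path at ωB97M-V/def2-TZVP//B3LYP-D3(BJ)/def2-SVP in the gas phase.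

The lengths remain, and the same question applies to them. For the breaking bond the card holds a median C3-C8 length of 1.80 Å at the transition states of the class and a 90th-percentile C3-C8 length of 2.01 Å. For the forming bond it holds a 90th-percentile C3-N7 length of 2.04 Å. What was borrowed for this reaction? For the forming bond, the class card's estimate of 1.85 Å for C3-N7 at the transition state, made without this reaction, came out 0.19 Å too short. For the breaking bond, the class card's estimate of 1.80 Å for C3-C8 at the transition state, made without this reaction, came out 0.20 Å too short. The optimised saddle point of this reaction has C3-N7 at 2.04 Å and C3-C8 at 2.00 Å at the transition state.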